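`COc1cc(C(N)=O)[c:5]([NH:4][C:1](C#Cc2ccccc2)=[O:2])[cH:3]c1OC`

On one side of C1-N4 sits the carbonyl carbon C1, holding O2 and an alkynyl arm that ends in a phenyl ring; on the other sits N4, holding H4 and, through C5, an aromatic ring with a carboxamide on the carbon next to C5 and methoxy groups further round. What does it cost to turn this amide over? Here is the molecule: `COc1cc(C(N)=O)[c:5]([NH:4][C:1](C#Cc2ccccc2)=[O:2])[cH:3]c1OC`. The moving part is C1-N4. No bond forms or breaks: this is a turn about the bond from carbon to nitrogen in an N-aryl amide. The atoms to watch around that axis are O2, H4 and C5. In the form it leaves H4 stands on the side of O2, and in the form it reaches C5 does. OrbMol v2 (a neural network potential) supplied the energies and structures.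

A forecaster was given a note on the starting form, the drawing and the kind of step, and no number, and began by judging the start the less favoured cis amide, with the ring facing the alkynyl arm and the dipoles of N4-H4 and the carbonyl poorly aligned. The end looked like the usual trans amide, where O2 could take a weak contact from the hydrogen on C3 and the ring could lie flat. H4 seemed able to stay hydrogen bonded to the carboxamide oxygen in both forms, and that bond was expected to cancel largely in the energy difference. The thin arm kept the penalty of the start small, yet the end still came out clearly lower. At the saddle point the forecaster pictured the nitrogen lone pair leaving the carbonyl and the ring, with its electron-accepting carboxamide, partly recapturing it, which put the barrier below that of simple amides. The hydrogen bond was thought to survive, as the ring and H4 did not move relative to each other. The axis, having lost its partial double bond, was set to stretch, with N4 somewhat pyramidal.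

Now the calculation, energies first. Barriers count from the starting form, in gas-phase electronic energy. The path begins with a climb of 12.5 kcal/mol to the saddle point. One starting conformer stands behind the barrier. Counted from the start, the final form is 5.3 kcal/mol lower. The path also holds a return barrier of 17.8 kcal/mol. For the barrier the guess, 12.5 kcal/mol, equals what was computed. For the end minus the start the forecast stood at -4.5 kcal/mol, 0.8 kcal/mol too high. Next comes the geometry. C1-N4 moves from 1.37 Å in the form it leaves to 1.43 Å at the transition state and to 1.36 Å in the form it reaches. The forecast of 1.43 Å for the axis at the saddle point met the computed value. At the transition state C1-O2 reads 1.20 Å; it is 1.21 Å in the form it leaves and 1.22 Å in the form it reaches. The total of the bond angles around N4 goes from 356° in the form it leaves to about 350° at the saddle point and to 360° in the form it reaches. In the form it leaves the dihedral angle O2-C1-N4-H4 is about 20°, at the transition state 73°, in the form it reaches about 180°. The dihedral angle O2-C1-N4-C5 passes from about 175° in the form it leaves to -72° in the transition structure and to about 0° in the form it reaches. At the saddle point H4 and C5 straddle the carbonyl plane and lean toward O2. OrbMol v2 mimics ωB97M-V with def2-TZVPD. Now the ring itself. A turn about C5-N4 comes with the motion. The tilt about C5-N4, counted from flat, goes from about 40° in the form it leaves to about 30° in the transition state and to about 15° in the form it reaches. One last caution before you use these values. Only one of the two ways over the top was computed.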